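How far does the barrier for losing carbon monoxide from `C[C:6]1=[C:3]([Si](C)(C)C)[C:1](=O)[C:2](=[O:4])[N:9]1C` move when the trimethylsilyl group on C3 is exchanged for the acetyl group of `CC(=O)C1=C(C)N(C)C(=O)C1=O`?

Start with the drawing. Each molecule is a five-membered ring holding one nitrogen. N9 carries a methyl group and is bonded to C2 and C6, and C6 carries a methyl group of its own. C1 and C2 are neighbouring carbonyl carbons, with O4 on C2. The varied group stands on C3, the ring atom between C1 and C6.

Now read the reaction off the two sides. N9-C2 breaks and C2-C1 breaks, and C2 leaves with O4 as carbon monoxide, with C2-O4 rising to a triple bond. In what stays behind, N9-C6 rises to a double bond, C1-C3 rises to a double bond and C3-C6 drops to a single bond. C1 ends as the central carbon of a ketene, and C3 bears the varied group in that ketene. The group therefore sits on an atom that keeps both its bonds in the drawing, right next to C1, which loses a bond.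

A forecast was made blind from these structures. The forecaster reasoned that the acetyl group would conjugate with the nitrogen lone pair through the ring. It argued that breaking the two ring bonds would disrupt that delocalised system. It concluded that the acetyl group would anchor the reactant more than the transition state. The trimethylsilyl group was thought to do nothing electronic for the reactant. The forecaster expected silicon to help the transition state and the product, and it assumed that a silyl ketene would be a low-energy ketene. The forecaster expected the trimethylsilyl member to lose carbon monoxide more easily, and it guessed a size for the gap between the two barriers.

The level is ωB97M-V/def2-TZVP//B3LYP-D3(BJ)/def2-SVP in the gas phase and the energies are given in electronic energy, unless something else is named; a barrier is counted from the reactant at its lowest located minimum. The blind forecast that the trimethylsilyl member would have the lower barrier holds: the barrier in electronic energy above the reactant at its lowest located minimum at ωB97M-V/def2-TZVP//B3LYP-D3(BJ)/def2-SVP in the gas phase for the acetyl member, 46.1 kcal/mol, is higher than that for the trimethylsilyl member, 44.0 kcal/mol. Between the two groups, the barrier in electronic energy above the reactant at its lowest located minimum at ωB97M-V/def2-TZVP//B3LYP-D3(BJ)/def2-SVP in the gas phase of the trimethylsilyl member lies 2.1 kcal/mol below that of the acetyl member. The blind forecast of 3.0 kcal/mol for the gap by which the trimethylsilyl member would lie below the other, both barriers taken in electronic energy above the reactant at its lowest located minimum at ωB97M-V/def2-TZVP//B3LYP-D3(BJ)/def2-SVP in the gas phase, came out 0.9 kcal/mol too large, which counts as a hit.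

Now the two transition states, one beside the other. Bond orders are Wiberg bond orders in the IAO basis and charges are IAO charges, at B3LYP-D3(BJ)/def2-SVP. The bonds to ask about are the two that break, N9-C2 and C2-C1. For this pair, the mean share of their change in bond order that the two breaking bonds have made at the transition state of the acetyl member, 78%, is larger than that at the transition state of the trimethylsilyl member, 71%. The transition state is late in both members. Next to the group stands C1, which carries 0.44 e on C1 at the transition state of the trimethylsilyl member and 0.46 e on C1 at the transition state of the acetyl member. The two members are about the same in the charge on N9, the charge on C2 and the synchronicity, all at the transition state.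

Then the end of the step, with both products apart. Here the reaction energy in electronic energy between the separate, relaxed molecules of the two sides at ωB97M-V/def2-TZVP//B3LYP-D3(BJ)/def2-SVP in the gas phase for the trimethylsilyl member, 25.3 kcal/mol, is lower than that for the acetyl member, 34.0 kcal/mol.

Last come the two barriers once more, and here the barrier in electronic energy above the reactant at its lowest located minimum at B3LYP-D3(BJ)/def2-SVP in the gas phase for the acetyl member, 50.4 kcal/mol, is higher than that for the trimethylsilyl member, 46.2 kcal/mol.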